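The bonds that have to be broken and made are read off `C[C@:7]1(C2CCC2)[CH:1]=[CH:6][CH2:3][S:8]1(=O)=O>>C/[C:7](C1CCC1)=[CH:1]/[CH:6]=[CH2:3].O=[S:8]=O`: C7-S8 and C3-S8 break, C7-C1 and C6-C3 rise to double bonds, and C1-C6 drops to a single bond. The step drawn here, read from left to right, is a cheletropic loss of sulfur dioxide from a 3-sulfolene to a diene.

The reactant `C[C@:7]1(C2CCC2)[CH:1]=[CH:6][CH2:3][S:8]1(=O)=O` is a five-membered ring of four carbons and one sulfur, running from S8 to C7, C1, C6 and C3 and back to S8. S8 carries two oxygens, each drawn with a double bond, and has C7 and C3 as its two ring neighbours. These two carbons on sulfur differ in what they bear. C7 has no hydrogen: beyond S8 and C1 it bears a methyl group and a cyclobutyl group, and it is drawn as a stereocentre of one configuration. C3 is a methylene carbon between C6 and S8, with two hydrogens. C1 and C6 are the two carbons of the ring double bond, each with one hydrogen. The cyclobutyl ring has four carbons, and none of its bonds stands among those that change; its link to C7 is a single bond on both sides of the reaction.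

One molecule stands on the left and two on the right. One product is sulfur dioxide, `O=[S:8]=O`, in which S8 keeps its two oxygens and has no bond to carbon. The other is the open-chain diene `[CH2:3]=[CH:6]/[CH:1]=[C:7](/C)C1CCC1`, whose four-carbon chain runs C7, C1, C6, C3. Its new double bonds lie at C7-C1 and C6-C3: C7 now bears the methyl and cyclobutyl groups and is no stereocentre, C3 is a terminal methylene, and the drawn geometry places the methyl group trans to C6 across C7-C1.

In this class one molecule passes through the saddle point; level, geometries and harmonic frequencies: B3LYP-D3(BJ)/def2-SVP, gas phase; both barriers count from the reactant at its lowest located minimum. Added here is the change in zero-point energy, the energy that a molecule's vibrations keep even at absolute zero. In electronic energy 23.1 kcal/mol, with zero-point energy 21.0 kcal/mol: this reaction's correction comes to -2.1 kcal/mol. Four in five of 488 counted reactions of the class show a correction from -2.2 kcal/mol to -1.7 kcal/mol, median -2.0 kcal/mol. What to try on a further reaction of the class: take off 2.0 kcal/mol, allow a margin of 0.3 kcal/mol; at least four cases in five stayed inside that. What the median correction gives here, 21.1 kcal/mol, misses the computed 21.0 kcal/mol by 0.1 kcal/mol: inside the margin.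

How often such an estimate holds was counted on some computed cases of the class; for further cases it may hold less often.

B3LYP-D3(BJ)/def2-SVP puts this step's electronic barrier too low: on the same geometries ωB97M-V/def2-TZVP gives 37.3 kcal/mol.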